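At the reactant end of the path no bond has started to change, and two separate molecules stand on the left of the drawing: `O=[N+]([O-])c1ccc([C:9]#[N+:5][CH2-:7])cc1.[CH:2]#[CH:1]>>O=[N+]([O-])c1ccc([C:9]2=[N:5][CH2:7][CH:1]=[CH:2]2)cc1`. The step drawn here, read from left to right, is a 1,3-dipolar cycloaddition of a nitrile ylide to an alkyne. In the ylide C9 carries a benzene ring with a nitro group at the opposite ring position; C9 is triply bonded to N5, which bears a formal positive charge, and N5 is joined to the methylene end C7, which bears a formal negative charge. The alkyne has C1 and C2 triply bonded, with one hydrogen on each. Two bonds form, C9-C2 and C7-C1. The chain C9, N5, C7 has its ends at C9 and C7, and each end binds one alkyne carbon, so a ring closes. The drawn product holds a five-membered ring. Read around it, the atoms run C9, N5, C7, C1, C2, with C9 doubly bonded to N5 and C1 doubly bonded to C2. N5 and C7 carry no formal charge on that side. The nitro group and the benzene ring appear alike on both sides.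

Two conventions apply from here on. By bond order is meant the Wiberg bond order in the IAO basis. The setting, unless another is named: electronic energy, B3LYP-D3(BJ)/def2-SVP, the gas phase, with a barrier measured from the complex of the two partners. The drawing leaves open where the transition state lies, how high its barrier stands and what progress the new bonds have made there.

The pairs of atoms to read along the path are C9 with C2 and C7 with C1: 2% of the way along the stretch of the path in which the bonds change, the electronic energy at B3LYP-D3(BJ)/def2-SVP in the gas phase lies 5.3 kcal/mol above the complex of the two partners; C9-C2 measures 2.65 Å (bond order 0.07), C7-C1 measures 2.83 Å (0.06). Where does the transition state lie? The transition state comes at 27% of the stretch of the path in which the bonds change. How high does it stand? The path has a barrier that comes to 8.5 kcal/mol above the complex of the two partners, in electronic energy at B3LYP-D3(BJ)/def2-SVP in the gas phase. Beside it stands a barrier that comes to 11.1 kcal/mol above the complex of the two partners, in electronic energy at ωB97M-V/def2-TZVP//B3LYP-D3(BJ)/def2-SVP in the gas phase. How far have the two forming bonds come at that point? The two forming bonds have made 19% of their change in bond order at the transition state, on average: by that measure (under 40% early, over 60% late) it is early; where it lies on the way, in per cent of the stretch, is another measure. Along the path the bonds change in one stage.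

The pairs C9 with C2 and C7 with C1 are read once again: 49% of the way along the stretch of the path in which the bonds change, the electronic energy at B3LYP-D3(BJ)/def2-SVP in the gas phase lies 0.7 kcal/mol below the complex of the two partners; C9-C2 measures 2.18 Å (bond order 0.51), C7-C1 measures 2.21 Å (0.54). At 49% of that stretch the path is not yet at its end: the energy there lies 91.4 kcal/mol above the minimum at the product end of the path. The calculation gives a reaction energy that comes to -92.1 kcal/mol between the minima at the two ends of the path, in electronic energy at B3LYP-D3(BJ)/def2-SVP in the gas phase.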